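`[CoH:3]<-1(<-[C-]#[O+])(<-[C-:4]#[O+])(<-[CH2:2]=[CH:1]1[C@]1(COC(=O)[C@@]21OC(=CC2=O)[C@@H](CC)C)C)<-[P:5](c1ccccc1)(c1ccccc1)c1ccccc1`

A: On both sides of this step the organic frame keeps its spiro pair of rings, a lactone joined to a furanone that carries a secondary butyl group, and the quaternary carbon of the lactone, with its methyl group, stays bonded to C1. Here is the step: `[CoH:3]<-1(<-[C-]#[O+])(<-[C-:4]#[O+])(<-[CH2:2]=[CH:1]1[C@]1(COC(=O)[C@@]21OC(=CC2=O)[C@@H](CC)C)C)<-[P:5](c1ccccc1)(c1ccccc1)c1ccccc1>>[Co:3]([C@@H:1]([C@@]1([C@]2(C(C=C(O2)[C@@H](CC)C)=O)C(OC1)=O)C)[CH3:2])(<-[P:5](c1ccccc1)(c1ccccc1)c1ccccc1)(<-[C-:4]#[O+])<-[C-]#[O+]`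

B: Cobalt sits at the centre, with H3 bonded to it and the vinyl group C1-C2 held side-on. In the end structure C1 is bonded to Co3 and C2 is a methyl group. The step is a hydride shift from cobalt to the end carbon of a bound alkene.

A: What else does the metal carry?

B: At the start Co3 holds triphenylphosphine and two carbon monoxide ligands. P5 is the phosphorus, and C4 is the carbon of a carbonyl ligand.

A: Which contacts change?

B: C2-H3 forms while Co3-H3 and Co3-C2 turn into an agostic contact.

A: Before the shapes, what stands behind them?

B: The neural network potential OrbMol v2 produced the structures and energies; OrbMol v2 approximates ωB97M-V/def2-TZVPD, and a small network trained at that level on similar steps corrected energies and geometries alike.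

A: The drawing leaves some things open. Which spin state, which ligand arrangement, which reactive group?

B: All three points were computed with paired spins, as a singlet. One arrangement of the ligands was computed. No other reactive group of the molecule was tested.

A: Does the end structure as drawn tell everything about H3?

B: At the end H3 and C2 are held by Co3 in an agostic contact that is not drawn.

A: How do the ligands and the alkene stand around the metal?

B: On Co3, P5 starts beside H3, and at the end it still stands beside H3. At the start the alkene lies across the line from Co3 to H3, and at the transition state it is still partly turned.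

A: How do the moving atoms run, from the outset to the finish?

B: Co3-H3 is 1.46 Å at the outset, 1.49 Å at the top and 1.76 Å at the finish. C2-H3 is 1.63 Å at the top and 1.16 Å at the finish. At the top Co3-C2 measures 2.08 Å; it is 2.05 Å at the outset and 2.20 Å at the finish.

A: And the carbon frame and the carbonyl carbon C4?

B: At the outset C1-C2 is 1.40 Å, at the top 1.41 Å, at the finish 1.50 Å. Co3-C1 is 2.05 Å at the top and 1.95 Å at the finish. Co3-C4 moves from 1.81 Å at the outset to 1.78 Å at the top and to 1.77 Å at the finish.

A: What angles does the hydrogen make at the saddle point?

B: At the top the angle C1-Co3-H3 comes to 85°. The angle Co3-H3-C2 measures 84° at the top.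

A: And the energies?

B: Gas-phase electronic energy is meant, counted from the first minimum. The step has a barrier that comes to 9.3 kcal/mol. The barrier rests on a single starting conformer. The end minus the start is -0.4 kcal/mol, too little to call one the lower.

A: Does anything about the moving hydrogen stay outside those figures?

B: Electronic energies include no zero-point energy, while a hydrogen moves in this step. This is a single step of the cycle, from a complex treated as already formed. Which carbon ends on cobalt was set by the drawing and not found by the calculation.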